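Let us begin with what the forecaster could see: the two structures, the bonds that change, the level and the medium. It saw no energy, no distance and no orbital from the calculation. You start from the same place, with the reaction as drawn: `C=CC[N+:5](=[CH2:9])[O-:7].COB(OC)[CH:1]=[CH2:8]>>C=CC[N:5]1[CH2:9][C@@H:1](B(OC)OC)[CH2:8][O:7]1`. Partner A is `C=CC[N+:5](=[CH2:9])[O-:7]`, which bears N5, O7 and C9, and partner B is `[CH2:8]=[CH:1]B(OC)OC`, which bears C1 and C8. As drawn, from left to right, this step is a 1,3-dipolar cycloaddition of a nitrone to an alkene.

What can you read off the drawing? N5 carries a formal positive charge and O7 a formal negative one. N5 is double-bonded to C9, the methylene end of partner A. In partner B, C1 bears the dimethoxyboryl group and C8 is the bare methylene end of the alkene. Two bonds form, C9-C1 and O7-C8, and a ring of five atoms closes. C9-N5 drops to a single bond, and C1-C8 drops to a single bond as well.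

How did the forecaster reason from there? The forecaster reasoned that the boryl group would act as a mild acceptor. It then mistook C1 for the accepting end of the alkene, which with such an acceptor is the far carbon, C8. The forecaster argued that O7 would be the nucleophilic end of partner A and, following its mistake about the alkene, that O7 would suit C1 better. On that mistaken view of the alkene, joining C9 to C1 would be the less well matched option. The forecaster thought that boron should help negative character building on C1. The C9-C1 bond should then be somewhat more advanced at the transition state, and O7-C8 should be the longer of the two. The forecaster argued that the supposedly poorer match and the mild activation by boron should both show in the barrier. The forecaster concluded that the transition state should be central.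

So how high is the climb? The level is B3LYP-D3(BJ)/def2-TZVP//B3LYP-D3(BJ)/def2-SVP in the gas phase, the energies are given in free energy (low modes after Grimme, 1 M) and a barrier is counted from the separated molecules, unless something else is named. On that footing, the calculation arrives at a barrier of 23.4 kcal/mol at B3LYP-D3(BJ)/def2-TZVP//B3LYP-D3(BJ)/def2-SVP in the gas phase, in free energy (low modes after Grimme, 1 M), above the separated molecules. The blind forecast of 24.0 kcal/mol for the barrier in free energy (low modes after Grimme, 1 M) above the separated molecules at B3LYP-D3(BJ)/def2-TZVP//B3LYP-D3(BJ)/def2-SVP in the gas phase came out 0.6 kcal/mol too high, which counts as a hit. For the step as a whole, you then have a -5.6 kcal/mol reaction energy at B3LYP-D3(BJ)/def2-TZVP//B3LYP-D3(BJ)/def2-SVP in the gas phase, in free energy (low modes after Grimme, 1 M), between the separate, relaxed molecules of the two sides.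

Now look at the carbon-carbon contact in the optimised structure, which has a C9-C1 distance of 2.21 Å at the transition state. The forecast of 2.20 Å for C9-C1 came out 0.01 Å too short, which counts as a hit. What about the oxygen side? There the same structure shows an O7-C8 distance of 2.06 Å. The forecast of 2.30 Å for O7-C8 came out 0.24 Å too long. The finished ring has a C9-C1 distance of 1.56 Å at the product end of the path and an O7-C8 distance of 1.44 Å.

And the frontier orbitals of the two partners? The gap from the HOMO of partner A to the LUMO of partner B at B3LYP-D3(BJ)/def2-SVP, 5.5 eV, is smaller than the gap from the HOMO of partner B to the LUMO of partner A at B3LYP-D3(BJ)/def2-SVP, 6.7 eV.

Turn now to the look of the transition state. The bond orders are of Wiberg's kind, in the IAO basis and the charges are IAO charges, at B3LYP-D3(BJ)/def2-SVP. The two new contacts carry a C9-C1 bond order of 0.37 at the transition state and an O7-C8 bond order of 0.39. The bonds already present in the reactants show a C9-N5 bond order of 1.37, a C1-C8 bond order of 1.48 and an N5-O7 bond order of 1.20. Along the path the bonds change in one stage. How far along does that leave the step? C9-C1 stands at 39% of its change in bond order at the transition state, and O7-C8 stands at 40% of its change in bond order. The two forming bonds have made 39% of their change in bond order on average. The blind forecast that the transition state would be central does not hold: this is an early transition state. The transition state computed for this step is the exo one. For steps much like this one the more reliable ωB97M-V/def2-TZVP puts the reaction energy about 11 kcal/mol lower than B3LYP-D3(BJ)/def2-TZVP does, which would make it about -17 kcal/mol in free energy for this step.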